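`Clc1cccc([N:3]=[N+:8]=[N-:5])c1.C[C:7]([N+](=O)[O-])=[CH2:2]`

Five atoms, N3, N8, N5, C7 and C2, make up the ring in which the bonds change, and the reaction as drawn carries their labels: `Clc1cccc([N:3]=[N+:8]=[N-:5])c1.C[C:7]([N+](=O)[O-])=[CH2:2]>>C[C@@:7]1([N+](=O)[O-])[N:5]=[N:8][N:3](c2cccc(Cl)c2)[CH2:2]1`.

Three of the five come from an aryl azide, a chain of three nitrogens on a benzene ring. N3 is the nitrogen joined to that ring, N8 is the central nitrogen with a formal plus charge, and N5 is the terminal nitrogen with a formal minus charge. The benzene ring has a chlorine meta to N3.

The other two atoms come from a small nitroalkene, a propene with its nitro group on the middle carbon. C7 is that middle carbon: it bears the nitro group and a methyl group, and it is double-bonded to C2. C2 is the methylene end of the alkene, with two hydrogens and no other group.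

N3-C2 forms at the methylene end, and N5-C7 forms at the carbon with the two groups. In the same step C2-C7 drops to a single bond, and N3-N8 drops to a single bond.

The new ring holds three nitrogens and two carbons, and the formal charges of the azide are gone. C7 is now a stereocentre, with its methyl and nitro groups beside two ring bonds.

A card (a summary in numbers, counted over reactions of one class) of this reaction's class rests on 35 reactions that we have computed ourselves; each is, as drawn, a 1,3-dipolar cycloaddition of an azide to an alkene; these reactions all pair an azide with 1,1-dicyanoethene or a 1,1-disubstituted alkene; the card takes, of each reaction, the path that bonds the substituted carbon of the alkene to the terminal nitrogen of the azide. Electronic energies throughout, at ωB97M-V/def2-TZVP//B3LYP-D3(BJ)/def2-SVP in the gas phase; barriers are measured from the separated molecules. The card's barriers have a median of 17.1 kcal/mol; eight of ten lie between 15.1 kcal/mol and 22.0 kcal/mol. On its own members, one left out at a time, the card's estimate errs by 2.6 kcal/mol on the mean and stays within two kcal/mol for 51% of them. The other members' median gives this reaction 16.9 kcal/mol. Calculated, this reaction's barrier is 17.4 kcal/mol. Held against the range that eight in ten of the card's barriers fill, this barrier lies inside it. Estimate and calculation lie 0.5 kcal/mol apart, the estimate too low; on the mean the card errs by 2.6 kcal/mol, so this miss is the smaller. At the saddle point, for N3-C2 eight of ten of the card's reactions have 1.92 Å to 2.16 Å, the card estimates 2.04 Å, and the calculation gives 2.06 Å; for N5-C7 eight of ten of the card's reactions have 2.17 Å to 2.38 Å, the card estimates 2.27 Å, and the calculation gives 2.20 Å. Which of the two forming bonds is the longer, the estimate has right: N5-C7.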